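`C[C:9]1=[CH:1]C[CH:3]=[CH:4]1.CC(=O)OC[CH:5]=[O:7]`

The methyl group sits on C9 of the cyclopentadiene ring, and C9 is bonded to C1, one of the two diene ends that react: `C[C:9]1=[CH:1]C[CH:3]=[CH:4]1.CC(=O)OC[CH:5]=[O:7]>>CC(=O)OC[C@H:5]1[C@H:1]2C[C@H:3]([CH:4]=[C:9]2C)[O:7]1`. The other member, `COC(=O)[C:9]1=[CH:1]C[CH:3]=[CH:4]1`, carries a methoxycarbonyl group on that same C9, and the aldehyde `CC(=O)OC[CH:5]=[O:7]` stays as it is. So the one change stands next to a reacting atom, on a carbon that gains no new bond itself. In both members two bonds form, C1-C5 and C3-O7. C1-C9 and C4-C3 drop to single bonds, C9-C4 rises to a double bond, and C5-O7 drops to a single bond.

The forecaster reasoned that the diene would push electrons into the aldehyde. It expected a raised filled orbital on the diene to bring the barrier down, and it expected the reverse from a lowered one. The forecaster pictured positive charge spreading over C9, C4 and C3 at the transition state. The forecaster reasoned that the methyl group would support that charge as a mild donor, while the ester group would pull electrons out of the diene. The forecaster concluded that the methyl member would have the lower barrier, and it guessed a definite size for the gap.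

The level is ωB97M-V/def2-TZVP//B3LYP-D3(BJ)/def2-SVP in the gas phase, the energies are given in electronic energy and a barrier is counted from the separated molecules, unless something else is named. The direction of the effect: the blind forecast that the methyl member would have the lower barrier holds: the barrier in electronic energy above the separated molecules at ωB97M-V/def2-TZVP//B3LYP-D3(BJ)/def2-SVP in the gas phase for the methyl member, 18.1 kcal/mol, is lower than that for the methoxycarbonyl member, 20.1 kcal/mol. The blind forecast of 3.0 kcal/mol for the gap by which the methyl member would lie below the other, both barriers taken in electronic energy above the separated molecules at ωB97M-V/def2-TZVP//B3LYP-D3(BJ)/def2-SVP in the gas phase, came out 1.0 kcal/mol too large, which counts as a hit. In the calculation, the barrier in electronic energy above the separated molecules at ωB97M-V/def2-TZVP//B3LYP-D3(BJ)/def2-SVP in the gas phase of the methoxycarbonyl member lies 2.0 kcal/mol above that of the methyl member.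

Now the transition states, both exo, with the reacting atoms in a ring of six atoms. The bond orders are of Wiberg's kind, in the IAO basis and the charges are IAO charges, at B3LYP-D3(BJ)/def2-SVP. The bond to ask about is C1-C5, at the end beside the group, and then C3-O7. The methyl member shows lengths of 1.94 Å for C1-C5 and 2.17 Å for C3-O7 at the transition state of the methyl member, and the methoxycarbonyl member shows lengths of 1.93 Å for C1-C5 and 2.13 Å for C3-O7 at the transition state of the methoxycarbonyl member. On the bond to oxygen, C3-O7 at the transition state of the methoxycarbonyl member, 2.13 Å, is shorter than that bond at the transition state of the methyl member, 2.17 Å. Across the two structures, the two members are about the same in the C1-C5 distance, the charge on C3 and the charge on C5, all at the transition state. Within each structure the two new bonds can be set against each other: C1-C5 is further along than C3-O7 at the transition state of the methyl member, and C1-C5 is further along than C3-O7 at the transition state of the methoxycarbonyl member.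

The atoms at the ends of the new bonds come next. At the carbon beside the group, the charge on C1 at the transition state of the methoxycarbonyl member, -0.12 e, is more positive than that at the transition state of the methyl member, -0.15 e. At the aldehyde oxygen, the charge on O7 at the transition state of the methoxycarbonyl member, -0.47 e, is more positive than that at the transition state of the methyl member, -0.50 e.

As for the place of the saddle point on the path, the transition state is central in both members. Where the step ends: the reaction energy in electronic energy between the separate, relaxed molecules of the two sides at ωB97M-V/def2-TZVP//B3LYP-D3(BJ)/def2-SVP in the gas phase for the methyl member, -14.4 kcal/mol, and that for the methoxycarbonyl member, -14.1 kcal/mol, are about the same. A last look at the two barriers: the barrier in electronic energy above the separated molecules at B3LYP-D3(BJ)/def2-SVP in the gas phase for the methyl member, 14.2 kcal/mol, and that for the methoxycarbonyl member, 15.0 kcal/mol, are about the same.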